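The reactant `CCC(=O)c1cccc(-[c:1]2[n:4][s:3][c:5](=O)[o:9]2)c1` carries a five-membered ring of C1, N4, S3, C5 and O9, and a benzene ring is attached at C1. That benzene ring bears a propanoyl group meta to the link, with the ketone carbonyl carbon bonded directly to the benzene ring and an ethyl group on its other side. Within the five-membered ring, C1 has N4 and O9 as neighbours, and O9 bridges C1 and C5. C5 carries an exocyclic carbonyl oxygen and has S3 as its other ring neighbour. N4 and S3 are bonded to each other and carry no substituent. The reaction as drawn is `CCC(=O)c1cccc(-[c:1]2[n:4][s:3][c:5](=O)[o:9]2)c1>>CCC(=O)c1cccc([C:1]#[N+:4][S-:3])c1.O=[C:5]=[O:9]`. As drawn, from left to right, this step is a loss of carbon dioxide from a 1,3,4-oxathiazol-2-one to a nitrile sulfide. One molecule on the left gives two on the right. Two bonds of the five-membered ring break, C1-O9 and S3-C5, and these two cuts divide the ring into a three-atom fragment and a two-atom fragment. The two-atom fragment, C5 and O9, keeps the exocyclic oxygen on C5. C5-O9 rises to a double bond, and this fragment leaves as carbon dioxide, `O=C=O`. The three-atom fragment is part of `CCC(=O)c1cccc([C:1]#[N+:4][S-:3])c1`: C1-N4 is drawn there as a triple bond, N4 bears a formal positive charge, and S3, bonded to N4, bears a formal negative charge. C1 keeps the benzene ring. The propanoyl group and the benzene ring are drawn the same on both sides of the arrow. Barriers from the reactant at its lowest located minimum, in electronic energy, in the gas phase, on geometries optimised at B3LYP-D3(BJ)/def2-SVP. +0.8 kcal/mol: by so much this step's barrier moves from M06-2X/def2-TZVP, 41.9 kcal/mol, to ωB97M-V/def2-TZVP, 42.7 kcal/mol. Over 170 steps of the class, computed alike, that change has a median of +1.1 kcal/mol; its middle eight tenths run from +0.7 kcal/mol to +1.2 kcal/mol: this step lies inside that span. The barrier at M06-2X/def2-TZVP with the class's median added came within 0.4 kcal/mol of the barrier at ωB97M-V/def2-TZVP in eight of ten or more of these steps: allow for as much on a next step of the class. For this step too the sum came within the allowance: 43.0 kcal/mol, 0.3 kcal/mol from its barrier at ωB97M-V/def2-TZVP; without the median added the miss is 0.8 kcal/mol; this step is itself among the 170 steps counted.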